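We have three drawn changes to deal with in `Fc1c(F)c(F)c([C:2]#[CH:9])c(F)c1F.C[B:5](C)[Cl:4]>>C[B:5](C)/[C:2](c1c(F)c(F)c(F)c(F)c1F)=[CH:9]\[Cl:4]`: C2-B5 forms, C9-Cl4 forms, and B5-Cl4 breaks. C2-C9, drawn triple on the left, stands double on the right. As drawn, from left to right, this step is a haloboration of an alkyne, boron and the halogen adding to one side over four centres. Let us read the board slowly. Boron carries two methyl groups and the chlorine, C2 carries the ring with its five fluorines, and C9 carries a hydrogen. On the right, boron stands on C2 and the chlorine on C9. We take the one saddle point between these two sides. How high is it? And when a colleague asks for the barrier, which energy do we quote, and from which zero do we count?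

We need a convention here: what follows is electronic energy at ωB97M-V/def2-TZVP on geometries from B3LYP-D3(BJ)/def2-SVP in the gas phase, with each barrier counted from the separated molecules, wherever nothing else is named. For our saddle point the calculation then gives a 22.4 kcal/mol barrier in electronic energy above the separated molecules at ωB97M-V/def2-TZVP//B3LYP-D3(BJ)/def2-SVP in the gas phase.

Now we walk through the kinds of energy, one line at a time, starting from this bare electronic value. Zero-point energy is the next term on the board, with a 23.4 kcal/mol barrier in electronic energy with zero-point energy above the separated molecules at ωB97M-V/def2-TZVP//B3LYP-D3(BJ)/def2-SVP in the gas phase. The enthalpy of activation is the heat content of the saddle point minus that of the starting molecules, with thermal motion and the pressure-volume term included. Our saddle point carries a 22.8 kcal/mol barrier in enthalpy above the separated molecules at ωB97M-V/def2-TZVP//B3LYP-D3(BJ)/def2-SVP in the gas phase. The barrier, counted from the separated molecules, moves by 0.4 kcal/mol when enthalpy takes the place of electronic energy at B3LYP-D3(BJ)/def2-SVP in the gas phase: the two values count as about the same. The next line on the board is free energy, where we write a 36.3 kcal/mol barrier in free energy (harmonic, 1 atm) above the separated molecules at ωB97M-V/def2-TZVP//B3LYP-D3(BJ)/def2-SVP in the gas phase. With its low modes handled differently, the same saddle point carries a 37.0 kcal/mol barrier in free energy (low modes after Grimme, 1 atm) above the separated molecules at ωB97M-V/def2-TZVP//B3LYP-D3(BJ)/def2-SVP in the gas phase. The standard state is the remaining change on our list. The harmonic line now stands at a 34.4 kcal/mol barrier in free energy (harmonic, 1 M) above the separated molecules at ωB97M-V/def2-TZVP//B3LYP-D3(BJ)/def2-SVP in the gas phase. The low-mode line stands at a 35.1 kcal/mol barrier in free energy (low modes after Grimme, 1 M) above the separated molecules at ωB97M-V/def2-TZVP//B3LYP-D3(BJ)/def2-SVP in the gas phase.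

Where else can the count start? The two partners form a complex at the reactant end of the path. How far apart do the two zeros lie? Counted from the complex of the two partners the barrier in electronic energy at B3LYP-D3(BJ)/def2-SVP in the gas phase is 6.8 kcal/mol higher than counted from the separated molecules. Keep basis-set superposition in mind: with a double-zeta basis, partners that sit close use each other's basis functions, so the complex and the saddle point both come out a few kcal/mol too low relative to the separated molecules. Now we take that complex as our zero. The calculation then gives a 27.0 kcal/mol barrier in electronic energy above the complex of the two partners at ωB97M-V/def2-TZVP//B3LYP-D3(BJ)/def2-SVP in the gas phase. Our last line from this zero is a 29.0 kcal/mol barrier in free energy (low modes after Grimme, 1 M) above the complex of the two partners at ωB97M-V/def2-TZVP//B3LYP-D3(BJ)/def2-SVP in the gas phase.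

Where does the step lead? The path ends with a -7.9 kcal/mol reaction energy in electronic energy between the minima at the two ends of the path at ωB97M-V/def2-TZVP//B3LYP-D3(BJ)/def2-SVP in the gas phase. The same path shows a -9.3 kcal/mol reaction energy in electronic energy between the minima at the two ends of the path at B3LYP-D3(BJ)/def2-SVP in the gas phase.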